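Question: when `Brc1ccoc1` and `CN=O` combine across the ring carbons next to the furan oxygen, which of the four ways of joining them has which barrier?

Start with the structures as drawn. In `Br[c:4]1[cH:7][cH:9]o[cH:2]1` the ring oxygen is flanked by C2 and C9, each carrying a hydrogen. C2 is bonded to C4, the carbon that bears the bromine, and C9 is bonded to C7, which carries only hydrogen. In `C[N:6]=[O:5]` the nitrogen N6 carries a methyl group and is doubly bonded to O5. The two ends of the furan are therefore unlike, and the two ends of the nitroso group are unlike, which gives two ways of pairing them.

In the meta pairing, C2-N6 forms and C9-O5 forms, giving `C[N:6]1[O:5][C@@H:9]2[CH:7]=[C:4](Br)[C@H:2]1O2` on the exo meta path and `C[N:6]1[O:5][C@H:9]2[CH:7]=[C:4](Br)[C@@H:2]1O2` on the endo meta path. These two drawings are mirror images, and each path gives both enantiomers. In the para pairing, C9-N6 forms and C2-O5 forms, giving `C[N:6]1[O:5][C@H:2]2O[C@@H:9]1[CH:7]=[C:4]2Br` on the exo para and the endo para path alike. In every case the reacting atoms form a ring of six atoms at the transition state, and the drawn double bond of the product lies between C4 and C7. Each pairing comes in an endo and an exo form, so there are four paths from one pair of molecules.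

What would one expect from the structures alone? The forecaster reasoned that the filled frontier orbital of the furan would meet the empty one of the nitroso group. It reasoned that this empty orbital would be weighted toward nitrogen. The forecaster thought that the bromine on C4 would enlarge the orbital weight at the neighbouring end, C2. Pairing C2 with N6 should then be the better match, and the forecaster expected that both meta paths would have barriers below both para paths. Within each pairing the forecaster expected that the exo form would lie below the endo form, and that this gap would be the smaller of the two.

For the energies, the level is ωB97M-V/def2-TZVP//B3LYP-D3(BJ)/def2-SVP in the gas phase and the energies are given in electronic energy, unless something else is named; a barrier is counted from the separated molecules. On the order of the four barriers, the blind forecast that the barriers would rise in the order the exo meta path, the endo meta path, the exo para path and the endo para path does not hold: in rising order of the barrier in electronic energy above the separated molecules at ωB97M-V/def2-TZVP//B3LYP-D3(BJ)/def2-SVP in the gas phase: the endo meta path, 18.5 kcal/mol; the endo para path, 19.7 kcal/mol; the exo meta path, 22.4 kcal/mol, and the exo para path, 22.4 kcal/mol, about the same.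

Next comes the verdict among the paths: the endo meta path is favoured over the endo para path, of the paths computed. As to the gap between these two, the barrier in electronic energy above the separated molecules at ωB97M-V/def2-TZVP//B3LYP-D3(BJ)/def2-SVP in the gas phase of the endo meta path lies 1.2 kcal/mol below that of the endo para path. Across all four paths the calculation finds a range of 3.9 kcal/mol between the lowest and the highest value of the barrier in electronic energy above the separated molecules at ωB97M-V/def2-TZVP//B3LYP-D3(BJ)/def2-SVP in the gas phase in the series.

Do the products tell the paths apart? The reaction energies come out as follows, in rising order of the reaction energy in electronic energy between the separate, relaxed molecules of the two sides at ωB97M-V/def2-TZVP//B3LYP-D3(BJ)/def2-SVP in the gas phase: the endo para path, -8.5 kcal/mol, and the exo para path, -8.5 kcal/mol, and the endo meta path, -8.4 kcal/mol, and the exo meta path, -8.4 kcal/mol, about the same.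

What remains is the geometry of the four saddle points. Before any word on how far the bonds have come, the charges are IAO charges and the bond orders are of Wiberg's kind, in the IAO basis, at B3LYP-D3(BJ)/def2-SVP. As to their place along the path, the transition state is central in all four paths. The optimised structure of the first has C2-N6 at 1.68 Å and C9-O5 at 2.31 Å at the transition state of the exo meta path, and at the transition state of the exo meta path, C9-O5 is less advanced than C2-N6. The next saddle point shows C9-N6 at 1.73 Å and C2-O5 at 2.20 Å at the transition state of the exo para path, where at the transition state of the exo para path, C9-N6 is further along than C2-O5. The third has C9-N6 at 1.69 Å and C2-O5 at 2.05 Å at the transition state of the endo para path, and here too at the transition state of the endo para path, C9-N6 is further along than C2-O5. The fourth shows C2-N6 at 1.66 Å and C9-O5 at 2.07 Å at the transition state of the endo meta path, and C2-N6 is further along than C9-O5 at the transition state of the endo meta path.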